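In the step `FC(F)(F)c1cccc(/[CH:1]=[CH:4]/[O:2][CH2:9][CH:5]=[CH2:8])c1>>FC(F)(F)c1cccc([C@@H:1]([CH2:8][CH:5]=[CH2:9])[CH:4]=[O:2])c1`, C1 carries an aryl ring with a trifluoromethyl group at its meta position, and C4, its partner in the vinyl double bond, carries the ether oxygen O2. O2 is bonded in turn to C9, a methylene end of the allyl group, and C5 links C9 to the terminal methylene C8. C1 and C8 are thus the two ends of a chain of six atoms, and the aryl ring is joined to that chain at C1.

As drawn, from left to right, this step is a Claisen-type [3,3]-sigmatropic rearrangement of an allyl vinyl or allyl aryl ether, sulfide or amine.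

Reading across the arrow, C1-C8 forms and O2-C9 breaks. C4-O2 rises to a double bond, C1-C4 drops to a single bond, C9-C5 rises to a double bond and C5-C8 drops to a single bond. At the saddle point the reacting atoms form a ring of six atoms with a boat shape, lying roughly as in the boat form of cyclohexane.

How high is that saddle point, and from where is the climb counted? How far does the number move when the energy is taken at another level on the same geometries?

The level is ωB97M-V/def2-TZVP//B3LYP-D3(BJ)/def2-SVP in the gas phase and the energies are given in electronic energy, unless something else is named; a barrier is counted from the reactant at its lowest located minimum. This step faces a barrier in electronic energy above the reactant at its lowest located minimum at ωB97M-V/def2-TZVP//B3LYP-D3(BJ)/def2-SVP in the gas phase that comes to 35.7 kcal/mol.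

One molecule enters the step, so separated partners play no part in the count. The minimum at the reactant end of the path is a starting point of its own. For this step the calculation arrives at a barrier in electronic energy above the minimum at the reactant end of the path at ωB97M-V/def2-TZVP//B3LYP-D3(BJ)/def2-SVP in the gas phase that comes to 35.7 kcal/mol.

The geometries can stay as they are while the level of the energy changes. With the saddle point and the minima on both sides kept as optimised at B3LYP-D3(BJ)/def2-SVP, the barrier in electronic energy above the reactant at its lowest located minimum in the gas phase comes to 29.6 kcal/mol at B3LYP-D3(BJ)/def2-SVP, 37.3 kcal/mol at M06-2X/def2-TZVP, 31.5 kcal/mol at PBE0-D3(BJ)/def2-TZVP, 34.3 kcal/mol at ωB97X-D/6-311+G(d,p) and 35.7 kcal/mol at ωB97M-V/def2-TZVP. What separates each of these from the level of the geometry itself? As a first comparison, going from B3LYP-D3(BJ)/def2-SVP to PBE0-D3(BJ)/def2-TZVP//B3LYP-D3(BJ)/def2-SVP, in electronic energy in the gas phase, raises the barrier, counted from the reactant at its lowest located minimum, by 1.9 kcal/mol. As a second, going from B3LYP-D3(BJ)/def2-SVP to ωB97X-D/6-311+G(d,p)//B3LYP-D3(BJ)/def2-SVP, in electronic energy in the gas phase, raises the barrier, counted from the reactant at its lowest located minimum, by 4.7 kcal/mol. As a third, going from B3LYP-D3(BJ)/def2-SVP to M06-2X/def2-TZVP//B3LYP-D3(BJ)/def2-SVP, in electronic energy in the gas phase, raises the barrier, counted from the reactant at its lowest located minimum, by 7.7 kcal/mol.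

Where does the step lead? In `[CH2:9]=[CH:5][CH2:8][C@@H:1]([CH:4]=[O:2])c1cccc(C(F)(F)F)c1`, C4 and O2 belong to an aldehyde group, and C1 carries the aryl ring, C4 and the allyl chain through C8. The step has a -14.8 kcal/mol reaction energy in electronic energy between the minima at the two ends of the path at ωB97M-V/def2-TZVP//B3LYP-D3(BJ)/def2-SVP in the gas phase. The path shows a -11.9 kcal/mol reaction energy in electronic energy between the minima at the two ends of the path at B3LYP-D3(BJ)/def2-SVP in the gas phase.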